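The question is how high the barrier of the step `C(O)COc1c(C)cc(C/[CH:1]=[C:8](\c2sc(c3c2CCC(C3)(C)C)C)[O:7][CH2:9][CH:4]=[CH2:5])cc1C>>c1(c(c(C)cc(c1)C[C@H:1]([CH2:5][CH:4]=[CH2:9])[C:8](c1c2CCC(Cc2c(C)s1)(C)C)=[O:7])OCCO)C` lies, and how long C5-C1 and C9-O7 are at its transition state. The forecaster could see the structures and the bonds that change, and it could see no number of the calculation. In the reactant O7 links C8 to C9, one double bond joins C1 to C8, and another joins C4 to C5. Between the two sides the new bond C5-C1 forms and C9-O7 breaks. C8-C1 becomes single and O7-C8 turns into a double bond. C5-C4 becomes a single bond and C4-C9 turns into a double bond. The drawing shows the Claisen rearrangement of an allyl enol ether.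

The forecaster reasoned from the barrier of the unsubstituted parent. It reasoned that the electron-rich thienyl group on C8 should stabilise the character developing at that carbon and weaken C9-O7. That donor effect was thought to bring the barrier below the parent's. The forecaster thought that the fused carbocycle might twist the ring out of conjugation in the reactant, and that this would limit the benefit. It judged that the benzyl-type group on C1 would have a small net effect. For the geometry, the forecaster expected bond breaking to run ahead of bond making. It reasoned that the donor on C8 would stretch C9-O7 slightly beyond the parent's value. It pictured C5-C1 as long at the transition state, in a somewhat dissociative transition state.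

OrbMol v2 (a neural network potential) produced energies and structures. The zero is the minimum on the reactant side, in gas-phase electronic energy. The step has a -22.5 kcal/mol reaction energy, between the minima at either end. For the height of the saddle point, the calculation arrives at a barrier of 30.2 kcal/mol. The blind forecast of 25.0 kcal/mol for the barrier lay 5.2 kcal/mol too low. A single initial conformer underlies the barrier.

The carbon-oxygen bond that breaks comes next. The optimised reactant has C9-O7 of length 1.43 Å at the path's start. The saddle point shows C9-O7 at 1.88 Å in the transition structure. The forecast of 2.02 Å for C9-O7 came out 0.14 Å too long.

Bond orders are of Wiberg's kind, computed with GFN2-xTB. The saddle point carries a C9-O7 bond order of 0.45 at the transition state. Beside it stand a C8-C1 bond order of 1.43 and an O7-C8 bond order of 1.36. The allyl fragment has a C4-C9 bond order of 1.38 and a C5-C4 bond order of 1.53.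

One bond remains, the new one. The product has a C5-C1 length of 1.53 Å at the end of the path. The saddle point has a C5-C1 bond order of 0.34 at the saddle point. The same structure has C5-C1 at 2.21 Å in the transition state. The guess of 2.35 Å for C5-C1 lay 0.14 Å too long. The potential mimics ωB97M-V with def2-TZVPD. A shift fitted to DFT on steps of this kind lowered the energy of the saddle point by three tenths of a kcal/mol.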